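The one bond that has to be broken in `N#C[C:7]1(C#N)[CH2:2][N:5]1c1ccncc1>>N#C[C-:7](C#N)[N+:5](c1ccncc1)=[CH2:2]` is C7-C2, which joins the two carbons of a three-membered ring closed by N5; no new connection between atoms has to be made. The reactant is a neutral molecule with no formal charge on any atom. C7 carries two cyano groups and has no hydrogen. C2 is a methylene carbon, with two hydrogens and no other substituent. N5 has its third bond to a pyridine ring, a six-membered ring with a single nitrogen, attached through the carbon opposite that nitrogen. In the product the three-membered ring is gone and an open chain of three atoms remains. N5-C2 rises to a double bond, which makes C2 a terminal methylene end. N5 bears a formal positive charge, C7 bears a formal negative charge, and these two charges stand on directly bonded atoms. As drawn, this reaction is a ring opening of an aziridine to an azomethine ylide; a card (the numbers of one class's reactions, counted together) of that class is counted over 49 such reactions that we have computed ourselves; without exception they start from an aziridine-2,2-dicarbonitrile with an aryl or hetaryl group on nitrogen. Measured from the minimum at the reactant end of the path, every barrier here is an electronic energy at ωB97M-V/def2-TZVP//B3LYP-D3(BJ)/def2-SVP in the gas phase. From 32.1 kcal/mol to 33.5 kcal/mol run the middle eight tenths of the card's barriers; the median of all is 32.6 kcal/mol. On its own members, one left out at a time, the card's estimate errs by 0.6 kcal/mol on the mean and stays within two kcal/mol for 98% of them. The card's estimate for this reaction, made without it, comes to 32.6 kcal/mol. For this reaction the calculation gives a barrier of 33.4 kcal/mol. Of the card's barriers eight in ten fill a range, and this one lies at its upper edge, within 0.1 kcal/mol of that end. The estimate came out 0.8 kcal/mol too low, a miss larger than the card's mean error of 0.6 kcal/mol. At the saddle point, C7-C2 spans 2.00 Å to 2.02 Å over the card's middle eight tenths, is estimated at 2.01 Å and calculated at 2.03 Å.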